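The step is drawn as `O=C1CC[CH:2]=[C:8]1Br.N#Cc1cccc([C:9](=[O:6])[O:3][OH:7])c1>>O=C1CC[C@H:2]2[C@:8]1(Br)[O:7]2.N#Cc1cccc([C:9]([OH:6])=[O:3])c1`. The ring of `O=C1CC[CH:2]=[C:8]1Br` holds five atoms. Its alkene joins C2 and C8. C8 carries a bromine atom and is bonded to the ring carbonyl carbon, and C2 carries one hydrogen and is bonded to a ring methylene group. In `N#Cc1cccc([C:9](=[O:6])[O:3][OH:7])c1` the oxygen O7 carries H7 and is bonded to O3, O3 is bonded to the carbonyl carbon C9, and O6 is the carbonyl oxygen on C9. A cyano group stands on the benzene ring, meta to C9.

As drawn, from left to right, this step is an epoxidation of an alkene by a peracid (the Prilezhaev reaction).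

Comparing the two sides of the drawing, C2-O7 forms and C8-O7 forms. O7-O3 breaks, O7-H7 breaks and H7-O6 forms. C2-C8 drops to a single bond, C9-O6 drops to a single bond, and O3-C9 rises to a double bond. How high is the saddle point between these two sides? What number does that height take at other levels applied to the same structures, and what number with a continuum solvent around them?

The level here is ωB97M-V/def2-TZVP//B3LYP-D3(BJ)/def2-SVP in the gas phase and the kind of energy electronic energy, save where another is named; a barrier is measured from the separated molecules. The calculation gives the step a 25.3 kcal/mol barrier above the separated molecules, in electronic energy at ωB97M-V/def2-TZVP//B3LYP-D3(BJ)/def2-SVP in the gas phase. The same three structures also serve for other levels of theory. Keeping the structures of the saddle point and of the minima on both sides as B3LYP-D3(BJ)/def2-SVP gave them, the barrier in electronic energy above the separated molecules in the gas phase is 12.5 kcal/mol at B3LYP-D3(BJ)/def2-SVP, 16.4 kcal/mol at B3LYP/6-31G(d), 29.2 kcal/mol at M06-2X/def2-TZVP and 25.3 kcal/mol at ωB97M-V/def2-TZVP. The level that produced the geometries then acts as the reference for two comparisons. Going from B3LYP-D3(BJ)/def2-SVP to B3LYP/6-31G(d)//B3LYP-D3(BJ)/def2-SVP, in electronic energy in the gas phase, raises the barrier, counted from the separated molecules, by 3.9 kcal/mol. Going from B3LYP-D3(BJ)/def2-SVP to M06-2X/def2-TZVP//B3LYP-D3(BJ)/def2-SVP, in electronic energy in the gas phase, raises the barrier, counted from the separated molecules, by 16.7 kcal/mol.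

The surroundings are the last thing varied, and each of two solvents is treated with two continuum models. For one solvent, at B3LYP-D3(BJ)/def2-SVP, in electronic energy, a conductor-like polarizable continuum model of acetonitrile in place of the gas phase raises the barrier, counted from the separated molecules, by 1.1 kcal/mol, while at B3LYP-D3(BJ)/def2-SVP, in electronic energy, the SMD (solvation model based on density) continuum model of acetonitrile in place of the gas phase raises the barrier, counted from the separated molecules, by 2.0 kcal/mol. For the other solvent, at B3LYP-D3(BJ)/def2-SVP, in electronic energy, a conductor-like polarizable continuum model of toluene in place of the gas phase moves the barrier, counted from the separated molecules, by 0.6 kcal/mol, which counts as about the same, while at B3LYP-D3(BJ)/def2-SVP, in electronic energy, the SMD (solvation model based on density) continuum model of toluene in place of the gas phase raises the barrier, counted from the separated molecules, by 1.4 kcal/mol.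

The path leads to `O=C1CC[C@@H:2]2[O:7][C@:8]12Br`, in which O7 bridges C2 and C8, and to `N#Cc1cccc(C(=O)O)c1`. The step has a reaction energy between the minima at the two ends of the path, in electronic energy at B3LYP-D3(BJ)/def2-SVP in the gas phase that comes to -45.8 kcal/mol. The step shows a reaction energy between the minima at the two ends of the path, in electronic energy at ωB97M-V/def2-TZVP//B3LYP-D3(BJ)/def2-SVP in the gas phase that comes to -47.8 kcal/mol.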